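Which bonds change in this step, and what margin belongs on the computed barrier of a further step of its class? The azide `N#CC[N:5]=[N+:9]=[N-:8]` carries a cyanomethyl group on N5, with N9 as its central nitrogen and N8 as its terminal one. The alkene `C[C:7](C#N)=[CH2:3]` carries a methyl group and a cyano group on C7, and C3 is its unsubstituted methylene end. The step drawn here, read from left to right, is a 1,3-dipolar cycloaddition of an azide to an alkene. The product is `C[C@:7]1(C#N)[N:5](CC#N)[N:9]=[N:8][CH2:3]1`. Two bonds form: N5-C7 joins the substituted nitrogen to the substituted carbon, and N8-C3 joins the terminal nitrogen to the methylene end. Of the bonds drawn double in the reactants, N5-N9 drops to a single bond and C7-C3 drops to a single bond. The formal charges drawn on N9 and N8 in the azide are gone in the product. The new ring has five atoms: C7, N5, N9, N8 and C3. In the product C7 holds four different substituents, namely the methyl group, the cyano group, N5 and C3, and it is drawn with one configuration. Every barrier is taken from the separated molecules; the geometries are those optimised in the gas phase, and a solvent model enters by single-point energies on them; all barriers rest on electronic energies from B3LYP-D3(BJ)/def2-SVP. For this step a barrier of 12.5 kcal/mol in the gas phase stands beside one of 13.8 kcal/mol in a conductor-like polarizable continuum model of toluene, and the shift is +1.3 kcal/mol. In the class as counted, 759 steps, the median shift of the barrier is +0.9 kcal/mol; eight of ten lie between +0.4 kcal/mol and +1.6 kcal/mol; this step is one of the counted; it lies within that span. With a further step of the class in view, the class's rule gives that step's barrier in the conductor-like model of toluene as the one in the gas phase plus 0.9 kcal/mol, plus or minus 0.7 kcal/mol (so far does the span reach from its median); that margin is on the change of medium alone; more than half of the median shift is margin here (0.7 kcal/mol of 0.9 kcal/mol): the direction carries to a further step, the size much less so. With this step's own numbers the rule reads 12.5 kcal/mol plus 0.9 kcal/mol, or 13.4 kcal/mol, and the calculation in the conductor-like model of toluene has 13.8 kcal/mol; the gap, 0.4 kcal/mol, lies inside the margin; with nothing added the gap would be 1.3 kcal/mol.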